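`c1ccc([C:5]#[N+:8][N-:6][C:9](c2cccnc2)=[CH2:4])cc1>>c1ccc([C:5]2=[N:8][N:6]=[C:9](c3cccnc3)[CH2:4]2)cc1`

`c1ccc(O[C:9](=[CH2:4])[N-:6][N+:8]#[C:5]c2ccccc2)cc1>>c1ccc(O[C:9]2=[N:6][N:8]=[C:5](c3ccccc3)[CH2:4]2)cc1`

One class holds both reactions shown: taken from left to right as drawn, either one is a 1,5-electrocyclisation of an N-vinyl nitrile imine.

The one change between the two drawings is the group on C9: the 3-pyridyl member carries a 3-pyridyl group there, bonded through a ring carbon, and the phenoxy member carries a phenoxy group, bonded through its oxygen. On the left-hand side of each reaction stands an open chain. Reading along it, a phenyl ring sits on C5, C5 is triple-bonded to N8, which carries a plus charge, N8 is bonded to N6, which carries a minus charge, N6 is bonded to C9, and C9 is double-bonded to the methylene end, C4. On the right-hand side stands a neutral product with a five-membered ring. That ring runs C5, N8, N6, C9, C4 and back to C5.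

The new bond is C5-C4, and it closes the ring. The same three bonds already in the chain change type in both reactions. C5-N8 is triple on the left and double on the right. N6-C9 rises to a double bond. C9-C4 drops to a single bond. The charges on N8 and N6 are gone.

The changed group sits directly on C9, an atom whose bonds change, on both sides. On the right, C9 stands in the ring between N6 and C4. In the phenoxy member, oxygen is the atom on C9, and its phenyl ring lies one atom further off.

Reaction energies are ranked with their signs, the more negative being the lower, and not ranked at 1.0 kcal/mol or less apart; a reaction energy is, for both members, the difference between the reactant and the product, each at its lowest located minimum, left-hand side subtracted from right-hand side; the level B3LYP-D3(BJ)/def2-SVP and the gas phase are common to the four reaction energies; the same structures, optimised at B3LYP-D3(BJ)/def2-SVP, are used for both kinds of energy, and the harmonic frequencies come from that level; the conditions behind a free energy are an ideal gas at 1 atm for each molecule, and 298.15 K.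

In electronic energy the 3-pyridyl member shows a reaction energy of -41.9 kcal/mol, the phenoxy member one of -39.6 kcal/mol; the 3-pyridyl member's reaction energy is the lower of the two, by 2.3 kcal/mol.

In free energy, -38.0 kcal/mol is computed as the reaction energy of the 3-pyridyl member, -36.4 kcal/mol as that of the phenoxy member: a difference of 1.6 kcal/mol, and the 3-pyridyl member lies lower.

The phenoxy member's reaction energy less the 3-pyridyl member's equals the energy of an exchange on paper, in which the phenoxy member's reaction runs forwards and the 3-pyridyl member's backwards.

As the kind of energy changes, the 3-pyridyl member's reaction energy shifts by +3.9 kcal/mol, the phenoxy member's by +3.2 kcal/mol; the difference reads +2.3 kcal/mol in electronic energy and +1.6 kcal/mol in free energy and so changes by 0.7 kcal/mol.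

For this class the count runs over 86 pairs, which draw on 59 reactions: a pair's difference changes by a median of 0.3 kcal/mol, against 3.6 kcal/mol for a reaction energy alone, both as sizes; in eight pairs out of ten the change is 0.7 kcal/mol or less; ranking is possible in electronic energy for 54 pairs: in free energy the ranking comes out the same in 49, opposite in none, too close to call in 5; this pair was itself counted for the class.

Given a further pair from this class, estimate the difference in free energy by the one in electronic energy; eight times out of ten the two lie within 0.7 kcal/mol; the ranking is kept in 49 of 54 ranked pairs; a difference changes by 0.3 kcal/mol in the median, a reaction energy on its own shifts by 3.6 kcal/mol: at least twice as much; agreement between the two settings is counted; the accuracy of the harmonic treatment is a separate matter.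

This pair: a change of 0.7 kcal/mol in the difference, within the 0.7 kcal/mol that covers eight pairs in ten; in electronic energy as in free energy, the lower reaction energy belongs to the 3-pyridyl member.

How often such an estimate holds was counted on some computed cases of the class; for further cases it may hold less often.

With the geometries unchanged, a better level, ωB97M-V/def2-TZVP, gives electronic reaction energies of -52.4 kcal/mol for the 3-pyridyl member and -49.5 kcal/mol for the phenoxy member.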